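What does it cost this eight-membered ring to move one hydrogen? Look at the step as drawn: `COC(=O)C1CCC[C:6](=[O+:2][O-:1])[CH2:7]CC1>>COC(=O)[C@@H]1CCC/[C:6]([O:2][OH:1])=[CH:7]\CC1`. As drawn, from left to right, this step is a 1,4-shift of a hydrogen from the syn alkyl group of a carbonyl oxide to its end oxygen. Hydrogen shifts across the eight-membered ring were not computed, so the 1,4-shift is not shown to be the fastest path of this carbonyl oxide.

Now read the structures with me. C6 is a ring carbon, double-bonded to O2, and O2 carries O1. O2 bears the formal positive charge and O1 the formal negative one. Next to C6 in the ring stands C7, a methylene carbon that holds H7. The methyl ester group sits elsewhere on the ring, away from these atoms. What has to happen? H7-C7 breaks and H7-O1 forms. On the product side, C6-O2 drops to a single bond and C7-C6 rises to a double bond.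

How far has each of these bonds come at the transition state? You begin with an H7-C7 distance of 1.11 Å at the reactant end of the path. The optimised saddle point has lengths of 1.35 Å for H7-O1 and 1.35 Å for H7-C7 at the transition state. For the progress of the bonds, note the convention: the bond orders are of Wiberg's kind, in the IAO basis and the charges are IAO charges, at B3LYP-D3(BJ)/def2-SVP. H7-C7 stands at 45% of its change in bond order at the transition state, and H7-O1 stands at 41% of its change in bond order. Compare the two: at the transition state, H7-C7 and H7-O1 are about equally far along.

And the other two bonds, C7-C6 and C6-O2? The saddle point carries a C7-C6 bond order of 1.31 at the transition state and a C6-O2 bond order of 1.31.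

What about the charge on the travelling hydrogen? You can trace it from a charge of 0.18 e on H7 at the reactant end of the path to a charge of 0.24 e on H7 at the transition state.

Where does this structure lie between the two ends? The saddle point is central, and the path runs in one stage.

Now back to the cost you began with. Note that unless something else is named, an energy here is an electronic energy at PBE0-D3(BJ)/def2-SVP on geometries from B3LYP-D3(BJ)/def2-SVP in the gas phase and a barrier is counted from the reactant at its lowest located minimum. The calculation gives the climb as an 18.4 kcal/mol barrier above the reactant at its lowest located minimum, in electronic energy at PBE0-D3(BJ)/def2-SVP//B3LYP-D3(BJ)/def2-SVP in the gas phase.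

And where does the step end? The computed path closes with a reaction energy that comes to -14.0 kcal/mol between the reactant and the product, each at its lowest located minimum, in electronic energy at PBE0-D3(BJ)/def2-SVP//B3LYP-D3(BJ)/def2-SVP in the gas phase.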